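Let us stand at the board and begin with what the forecaster could see: the drawn structures and the bonds that change, with the level and the medium named. It could see no number from the calculation. We write the step down as it was drawn: `CCO/N=C1\CCN(c2c(F)cc3c(=O)c([C:3](=O)[O-:8])cn(C4CC4)c3c2F)C[C@@]1(C)CNC.C[CH2:6][Br:5]>>CCO/N=C1\CCN(c2c(F)cc3c(=O)c([C:3](=O)[O:8][CH2:6]C)cn(C4CC4)c3c2F)C[C@@]1(C)CNC.[Br-:5]`

The step drawn here, read from left to right, is a displacement of halide from an alkyl halide by a carboxylate.

We read the drawing together. C3 is the carboxylate carbon, and O8 carries the formal negative charge. The fused ring system bears two fluorines, a ring ketone and a cyclopropyl group on its nitrogen. C6 is the methylene carbon of the bromoethane, bonded to Br5. O8-C6 forms and C6-Br5 breaks, which gives the ethyl ester and bromide.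

Now the forecaster's thinking, starting with the height of the barrier. The forecaster reasoned that a carboxylate would be only a moderate nucleophile because its charge was spread over two oxygens. It thought that the fluorinated ring beside it would soften that charge further. The forecaster judged that this would favour the reactant over the transition state and push the barrier up. The methyl group on C6 should add a further cost.

Then the lengths. The forecaster reasoned that bromide would be a good leaving group, and it expected the step to be favourable overall. It thought the nucleophile weak enough to keep the transition state from being extremely early. Then C6-Br5 should be stretched at the transition state, and O8-C6 should stand longer than in the ester.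

We turn to the calculation.

The neural network potential OrbMol v2 was trained to reproduce ωB97M-V/def2-TZVPD; only one starting conformer was followed.

For everything that follows, the level is OrbMol v2 in the gas phase, the energies are given in electronic energy and a barrier is counted from the complex of the two partners, unless something else is named. How high is the climb? The calculation arrives at a barrier of 13.0 kcal/mol. The blind forecast of 20.0 kcal/mol for the barrier turned out 7.0 kcal/mol too high.

Before we come to the bonds, charges are GFN2-xTB charges and bond orders are Wiberg bond orders from GFN2-xTB, on the potential's geometries. The optimised saddle point carries O8-C6 with a bond order of 0.28 at the transition state, beside C6-Br5 with a bond order of 0.55 and C3-O8 with a bond order of 1.40. What about the charge? The substrate has given up charge at the transition state, and the bromoethane has taken up charge at the transition state.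

Let us write the distances on the board. For the carbon-bromine bond we note a C6-Br5 distance of 1.98 Å at the reactant end of the path and a C6-Br5 distance of 2.41 Å at the transition state. The forecast of 2.38 Å for C6-Br5 turned out 0.03 Å too short, which counts as a hit.

On the carbon-oxygen side, the computed structures give an O8-C6 distance of 1.45 Å at the product end of the path and an O8-C6 distance of 2.11 Å at the transition state. The forecast of 2.02 Å for O8-C6 turned out 0.09 Å too short, which counts as a hit.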